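Consider the tert-butyl member, `CC(C)(C)[C@H:2]1[CH:4]=[CH:7][CH2:5][O:9][C:3]1=O>>CC(C)(C)/[CH:2]=[CH:4]/[CH:7]=[CH2:5].O=[C:3]=[O:9]`, and the cyclopropyl member, `O=[C:3]1[O:9][CH2:5][CH:7]=[CH:4][C@H:2]1C1CC1>>O=[C:3]=[O:9].C1CC1/[CH:2]=[CH:4]/[CH:7]=[CH2:5]`. One class holds both reactions shown: taken from left to right as drawn, either one is a retro-hetero-Diels-Alder loss of carbon dioxide from a 3,6-dihydro-2-pyranone to a diene.

The single change between the two structures is the group on C2: a tert-butyl group in the tert-butyl member, a cyclopropyl group in the cyclopropyl member. The left-hand side of each reaction is one molecule, a six-membered ring of C2, C4, C7, C5, O9 and C3, in which O9 links C5 to C3 and C3 carries a carbonyl oxygen. The right-hand side is two molecules: a diene, an open chain of the four carbons C2, C4, C7 and C5, and carbon dioxide, made up of C3, O9 and the carbonyl oxygen. For both members the changes are the same. C2-C3 breaks and C5-O9 breaks, which opens the ring. C2-C4, C7-C5 and O9-C3 each rises to a double bond, and C4-C7 drops to a single bond. On the left-hand side the group stands on C2, a ring carbon bonded to C3 and C4, so it sits directly on an atom whose bonds change. On the right-hand side it stands on the same atom, now a terminal carbon of the diene, and C5 is the opposite terminal carbon.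

Gas phase and electronic energy are common to the four reaction energies; lower means further towards the negative; at 1.0 kcal/mol or less apart, two reaction energies are too close to call; the same structures, those optimised at B3LYP-D3(BJ)/def2-SVP, are used at both levels; both reaction energies are defined alike: the difference between the separate, relaxed molecules of the two sides, with the left-hand side subtracted.

At B3LYP/def2-SVP, -7.2 kcal/mol is computed as the reaction energy of the tert-butyl member, -8.2 kcal/mol as that of the cyclopropyl member; the two differ by 1.0 kcal/mol: too close to call.

Taken at B3LYP-D3(BJ)/def2-SVP, the reaction energy is 0.5 kcal/mol in the tert-butyl member's case and -2.4 kcal/mol in the cyclopropyl member's: the cyclopropyl member is lower in reaction energy by 2.9 kcal/mol.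

The difference, the cyclopropyl member's reaction energy less the tert-butyl member's, is what a formal exchange would cost or give: the cyclopropyl member's reaction forwards together with the tert-butyl member's backwards.

Putting B3LYP-D3(BJ)/def2-SVP in place of B3LYP/def2-SVP shifts the tert-butyl member's reaction energy by +7.7 kcal/mol and the cyclopropyl member's by +5.8 kcal/mol; the difference was -1.0 kcal/mol and becomes -2.9 kcal/mol: a change of 1.9 kcal/mol.

For 387 counted pairs from 306 reactions of the class, a pair's difference changes by a median of 0.4 kcal/mol, against 4.5 kcal/mol for a reaction energy alone, both as sizes; in eight pairs out of ten the change is 0.9 kcal/mol or less; for the 276 pairs that can be ranked at B3LYP/def2-SVP, the ranking at B3LYP-D3(BJ)/def2-SVP is the same in 258, reversed in none and too close to call in 18; the pairs counted for the class include this pair.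

If a further pair from the class is to be judged, the difference at B3LYP-D3(BJ)/def2-SVP can be put equal to the one at B3LYP/def2-SVP, a rule that is off by 0.9 kcal/mol or less eight times out of ten; in 258 of the 276 ranked pairs the lower member stays the same; for a single reaction energy the median shift is 4.5 kcal/mol: at least twice a difference's 0.4 kcal/mol; agreement between the two settings is counted; the accuracy of either level is a separate matter.

Carried over unchanged, this pair's difference would be off by 1.9 kcal/mol, outside the 0.9 kcal/mol allowed; at B3LYP/def2-SVP no lower member can be named, while at B3LYP-D3(BJ)/def2-SVP the cyclopropyl member lies lower.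

How often such an estimate holds was counted on some computed cases of the class; for further cases it may hold less often.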